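Which bonds change between the labelled atoms in the step `C[C@@H:6]([OH:3])[C@@H:8](N)[O:4]O>>C[C@H:6]([O:4]O)[C@H:8](N)[OH:3]`, and how high is its barrier? The reacting carbons C6 and C8 are bonded to each other in an open chain of three carbons. C6 bears a methyl group, a hydrogen and the hydroxyl oxygen O3; C8 bears an amino group, a hydrogen and O4, the inner oxygen of a hydroperoxy group. In this step two carbon-oxygen bonds form and two carbon-oxygen bonds break; the steps of its class, steps that start from one molecule, taken from two public data sets and computed anew, all share this pattern of bonds between the same elements. Membership goes by the changing bonds and by which of them share an atom, not by what else the molecule bears; the largest member has 9 non-hydrogen atoms.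

The reactant is one neutral molecule with its two oxygen substituents on neighbouring carbons, and both C6 and C8 are drawn as stereocentres. The product is an isomer of it. Four bonds change, and each reacting atom stands in two of them, one that breaks and one that forms. At C6, C6-O3 breaks and C6-O4 forms. At C8, C8-O4 breaks and C8-O3 forms. The reacting atoms C6, O3, C8 and O4 make up a ring of four atoms at the saddle point. In the product, the new C6-O4 bond places the hydroperoxy group on C6 beside the methyl group, and the new C8-O3 bond places the hydroxyl group on C8 beside the amino group.

In this class one molecule passes through the saddle point; its barriers here are measured from the minimum at the reactant end of the path, at B3LYP-D3(BJ)/def2-SVP, on that level's own geometries and harmonic frequencies, the gas ideal at 1 atm, 298.15 K. From electronic to Gibbs free energy a barrier adds three changes: zero-point energy, thermal enthalpy, and entropy times minus the temperature. In free energy the barrier of this step reads 67.5 kcal/mol, in electronic energy 70.6 kcal/mol: they differ by the correction, -3.1 kcal/mol. By itself the entropy term is -0.1 kcal/mol: on one molecule's way to the saddle point, translation and nearly all rotation stay as they were. Counted over 127 of the class's steps, the correction has a median of -3.5 kcal/mol; the middle four fifths reach from -4.9 kcal/mol to -2.6 kcal/mol; the step told here lies inside that range. Taking 3.5 kcal/mol off the electronic barrier of each of these steps gave the one in free energy to within 1.4 kcal/mol in at least four cases in five: the margin to keep. Checked on this step itself: 67.1 kcal/mol from the rule, 67.5 kcal/mol from the calculation, a distance of 0.4 kcal/mol, inside the margin.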